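The step as drawn: `CC(=O)N(C)[C:11]1=[C:10](C)[CH2:9][CH:4]=[CH:3][CH2:1]1>>CC(=O)N(C)[c:11]1[c:10](C)[cH:9][cH:4][cH:3][cH:1]1.[H][H]`. The step drawn here, read from left to right, is a loss of dihydrogen from a cyclohexa-1,4-diene to an arene. In the diene, C11 carries a nitrogen that also bears a methyl group and an acetyl group, and C10, its double-bond partner, carries a methyl group. Each of these two carbons has a ring methylene beside it: C1 is joined to C11, and C9 is joined to C10. C1 and C9 each hold two hydrogens, and one from each, H1 on C1 and H9 on C9, leaves. C3 and C4, with one hydrogen each, form the other double bond of the six-membered ring and join C1 to C9. Two bonds break, C1-H1 and C9-H9, and one forms, H9-H1, which gives dihydrogen. C9-C10, C9-C4, C11-C1 and C1-C3, single bonds in the diene, gain double-bond character in the arene. C10-C11 and C3-C4, the double bonds of the diene, become ring bonds of the arene, where C1 and C9 each hold one hydrogen. No structure was relaxed in a solvent model: each such model acts on the gas-phase geometries as they are; each barrier stands above the reactant at its lowest located minimum; every barrier here is an electronic energy at B3LYP-D3(BJ)/def2-SVP. This step's barrier stands at 47.1 kcal/mol in a conductor-like polarizable continuum model of acetonitrile and at 47.3 kcal/mol in the SMD (solvation model based on density) continuum model of acetonitrile, a shift of +0.2 kcal/mol with the change of model. With 117 steps of this class counted, the median shift of the barrier is +0.3 kcal/mol; eight of ten lie between +0.2 kcal/mol and +0.3 kcal/mol; this step, itself counted, lies at the lower edge of that span. For a further step that belongs to this class, the barrier in the conductor-like model of acetonitrile plus 0.3 kcal/mol serves as the estimate of the one in the SMD model of acetonitrile, in most cases within 0.1 kcal/mol, the span's greatest distance from the median; the margin tells how well the one model's barrier can stand in for the other's, nothing on either model's accuracy. Carried out on this step, the rule gives 47.1 kcal/mol plus 0.3 kcal/mol, that is 47.4 kcal/mol, beside 47.3 kcal/mol computed in the SMD model of acetonitrile; the gap, 0.1 kcal/mol, lies inside the margin; with nothing added the gap would be 0.2 kcal/mol.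

How often such an estimate holds was counted on some computed cases of the class; for further cases it may hold less often.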